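Start with what the forecaster could see: the structures, the bonds that change and the question put to it. It could see no number from the calculation, and you begin from that same place. Here is the step: `c1(-c2c[n:7]c3c(n2)n(Cc2cc4cccnc4cc2)cn3)c[nH]nc1.C[CH2:5][Br:3]>>c1ccnc2ccc(cc21)Cn1cnc2c1nc(c[n+:7]2[CH2:5]C)-c1c[nH]nc1.[Br-:3]`.

Read the drawing with me. In the substrate, N7 is a ring nitrogen with two carbon neighbours and no hydrogen. In the bromoethane, C5 is the methylene carbon, bonded to the methyl group and to Br3. In the product, N7 bears the ethyl group and a formal positive charge, and Br3 stands apart as bromide. Which bonds change? N7-C5 forms and C5-Br3 breaks. The change drawn is an SN2 attack on an alkyl halide by a pyridine-type nitrogen.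

What should such a step cost? The forecaster reasoned that two neutral molecules give a cation and an anion here. It assumed that nothing would surround the growing charges, and that they would have only each other's attraction. The forecaster judged N7 to be a weaker nucleophile than a pyridine nitrogen. It argued that the second ring nitrogen and the fused system would withdraw density. The methyl group on C5 should add a penalty of its own. Against this, the forecaster expected the large ring framework to spread the positive charge. It weighed these factors against each other and guessed a figure for the barrier.

And the two distances? The forecaster reasoned that bromide would need to carry much of its charge at the transition state, so C5-Br3 should be strongly stretched there. The weak nucleophile should push the transition state later, and that would favour a slightly long C5-Br3. N7-C5 should be only moderately longer than the final bond.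

How high does the barrier lie, then? Structures and energies were obtained with a neural network potential, OrbMol v2. The scale is gas-phase electronic energy, from the separated molecules, except where stated. The calculation puts the step at a 30.0 kcal/mol barrier. The blind forecast of 26.0 kcal/mol for the barrier turned out 4.0 kcal/mol too low. One starting conformer stands behind the barrier.

Now to the two bonds. The charges and the Wiberg bond orders were taken from GFN2-xTB. What does the new bond look like? In the product you read an N7-C5 distance of 1.49 Å at the product end. The saddle point shows N7-C5 with a bond order of 0.43 in the transition structure and an N7-C5 distance of 1.93 Å at the saddle. The guess of 2.02 Å for N7-C5 turned out 0.09 Å too long.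

And the bond to bromine? In the reactant you read a C5-Br3 distance of 1.96 Å at the path's reactant end. The saddle point has C5-Br3 with a bond order of 0.40 at the saddle point and a C5-Br3 distance of 2.58 Å at the saddle. The forecast of 2.60 Å for C5-Br3 ended up 0.02 Å too long. The potential aims to copy ωB97M-V with def2-TZVPD.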